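Exam question: how high is the barrier of `CO[c:2]1o[cH:5][cH:6][cH:7]1.FC(F)C[CH:4]=[O:9]>>CO[C@:2]12O[C@H:5]([CH:6]=[CH:7]1)[O:9][C@H:4]2CC(F)F`, and how far does that number differ from one level of theory to another?

C2 of the five-membered ring carries the methoxy group and stands next to the ring oxygen. C5, on the other side of that oxygen, carries a hydrogen. C4 is the aldehyde carbon, doubly bonded to O9, and a methylene joins it to the difluoromethyl end. Two bonds form, C2-C4 and C5-O9. C4-O9 drops to a single bond, C2-C7 drops to a single bond, C6-C5 drops to a single bond, and C7-C6 rises to a double bond. The step drawn here, read from left to right, is a hetero-Diels-Alder reaction of a diene with a heterodienophile.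

At the saddle point the reacting atoms form a ring of six atoms, and the shape is exo. The saddle point and the minima on both sides were optimised at B3LYP-D3(BJ)/def2-SVP, and every other level is a single point on those geometries. How high is the barrier at that level, what does the reaction energy come to, and how far do both numbers differ elsewhere?

Unless the sentence names something else, read every energy as electronic energy at B3LYP-D3(BJ)/def2-SVP in the gas phase and every barrier as measured from the separated molecules. The calculation gives a 21.3 kcal/mol barrier in electronic energy above the separated molecules at B3LYP-D3(BJ)/def2-SVP in the gas phase. For the two sides as drawn it finds a reaction energy that comes to -0.6 kcal/mol in electronic energy between the separate, relaxed molecules of the two sides at B3LYP-D3(BJ)/def2-SVP in the gas phase.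

The next level keeps the functional and changes the basis set. This single point yields a 20.1 kcal/mol barrier in electronic energy above the separated molecules at B3LYP-D3(BJ)/6-31G(d)//B3LYP-D3(BJ)/def2-SVP in the gas phase. The two sides stand at a reaction energy that comes to -2.7 kcal/mol in electronic energy between the separate, relaxed molecules of the two sides at B3LYP-D3(BJ)/6-31G(d)//B3LYP-D3(BJ)/def2-SVP in the gas phase. Set against B3LYP-D3(BJ)/def2-SVP, B3LYP-D3(BJ)/6-31G(d)//B3LYP-D3(BJ)/def2-SVP lowers the barrier, counted from the separated molecules, by 1.2 kcal/mol; both barriers are in electronic energy in the gas phase.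

Then B3LYP/6-31G(d) takes its turn, on the same basis set. Its answer to the first question is a 27.9 kcal/mol barrier in electronic energy above the separated molecules at B3LYP/6-31G(d)//B3LYP-D3(BJ)/def2-SVP in the gas phase. For the step as a whole the calculation has a reaction energy that comes to 4.2 kcal/mol in electronic energy between the separate, relaxed molecules of the two sides at B3LYP/6-31G(d)//B3LYP-D3(BJ)/def2-SVP in the gas phase. Set against B3LYP-D3(BJ)/def2-SVP, B3LYP/6-31G(d)//B3LYP-D3(BJ)/def2-SVP raises the barrier, counted from the separated molecules, by 6.6 kcal/mol; both barriers are in electronic energy in the gas phase.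

Another functional with another basis set comes in with PBE0-D3(BJ)/def2-TZVP. This single point yields a 22.7 kcal/mol barrier in electronic energy above the separated molecules at PBE0-D3(BJ)/def2-TZVP//B3LYP-D3(BJ)/def2-SVP in the gas phase. The two sides stand at a reaction energy that comes to -4.4 kcal/mol in electronic energy between the separate, relaxed molecules of the two sides at PBE0-D3(BJ)/def2-TZVP//B3LYP-D3(BJ)/def2-SVP in the gas phase. Set against B3LYP-D3(BJ)/def2-SVP, PBE0-D3(BJ)/def2-TZVP//B3LYP-D3(BJ)/def2-SVP raises the barrier, counted from the separated molecules, by 1.4 kcal/mol; both barriers are in electronic energy in the gas phase.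

The last two levels share one functional and differ in basis set. The computed climb at the first of them is a 23.6 kcal/mol barrier in electronic energy above the separated molecules at ωB97X-D/def2-SVP//B3LYP-D3(BJ)/def2-SVP in the gas phase. The step as drawn has a reaction energy that comes to -4.3 kcal/mol in electronic energy between the separate, relaxed molecules of the two sides at ωB97X-D/def2-SVP//B3LYP-D3(BJ)/def2-SVP in the gas phase. Set against B3LYP-D3(BJ)/def2-SVP, ωB97X-D/def2-SVP//B3LYP-D3(BJ)/def2-SVP raises the barrier, counted from the separated molecules, by 2.3 kcal/mol; both barriers are in electronic energy in the gas phase.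

What remains is ωB97X-D/6-311+G(d,p). The same geometries yield a 25.6 kcal/mol barrier in electronic energy above the separated molecules at ωB97X-D/6-311+G(d,p)//B3LYP-D3(BJ)/def2-SVP in the gas phase. The two sides stand at a reaction energy that comes to -2.2 kcal/mol in electronic energy between the separate, relaxed molecules of the two sides at ωB97X-D/6-311+G(d,p)//B3LYP-D3(BJ)/def2-SVP in the gas phase. Set against B3LYP-D3(BJ)/def2-SVP, ωB97X-D/6-311+G(d,p)//B3LYP-D3(BJ)/def2-SVP raises the barrier, counted from the separated molecules, by 4.3 kcal/mol; both barriers are in electronic energy in the gas phase.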